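How far apart do two kinds of calculation place the barrier of the step `C=[C:1]([N:6](C)C)[CH:9](O)[C:3]#N>>C=[C:1]=[CH:9]O.C[N:6](C)[C:3]#N`, does this step go with its class, and what is to be allowed on a next step of the class? The reactant `C=[C:1]([CH:9](O)[C:3]#N)[N:6](C)C` is one molecule in which C1 carries a methylene end and the dimethylamino group through N6, and the neighbouring C9 carries a hydrogen, a hydroxyl group and the cyano group through its carbon C3. A class here gathers steps in which the same bonds change; in this step a carbon-nitrogen bond forms, a carbon-carbon bond breaks, a carbon-nitrogen bond breaks and a carbon-carbon single bond becomes a double bond; its fellow members are steps that start from one molecule, from two public data sets, recomputed here. Of a structure only the changing bonds, and which of them have an atom in common, decide on membership; 10 non-hydrogen atoms is the largest member's size. N6 is bonded to C1 and C3 to C9, and C1 and C9 are joined by a single bond; these four are the reacting atoms, and at the saddle point they form a ring of four atoms. N6-C3 forms, C9-C3 breaks and N6-C1 breaks. C9-C1 rises to a double bond. One molecule gives two products. The new N6-C3 bond gives the cyanamide `CN(C)C#N`, in which the dimethylamino nitrogen now bears the nitrile carbon. The other product is the allene `C=[C:1]=[CH:9]O`, with C1 now doubly bonded to both of its carbon neighbours and C9 bearing the hydroxyl group and a hydrogen. The geometries come from B3LYP-D3(BJ)/def2-SVP; the barriers, electronic energies in the gas phase, count from the minimum at the reactant end of the path. At B3LYP/def2-SVP this step's barrier is 82.2 kcal/mol, at B3LYP-D3(BJ)/def2-SVP 81.9 kcal/mol: a move by -0.3 kcal/mol. Eight of ten of the 419 steps of its class computed alike show a move between -1.5 kcal/mol and +0.1 kcal/mol, with a median of -0.5 kcal/mol: this step lies inside that span. The class's median move is small, -0.5 kcal/mol, so it is the allowance that counts; the barrier at B3LYP-D3(BJ)/def2-SVP of a next step computed alike is estimated by its barrier at B3LYP/def2-SVP with the class's median added, give or take 1.0 kcal/mol: of the steps counted, eight of ten or more bear that out. With nothing added this step's barriers at B3LYP/def2-SVP and at B3LYP-D3(BJ)/def2-SVP lie 0.3 kcal/mol apart; the class's median added gives a sum of 81.7 kcal/mol, 0.2 kcal/mol away: within the allowance. This step belongs to the 419 steps counted.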